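How high is the barrier for this step on cobalt? We put the whole step on the board and start from the drawing: `[CoH:4]<-1(<-[C-]#[O+])(<-[P:5](C)(C)c2ccccc2)(<-[C-]#[O+])<-[CH:3](CSc2n3c(CCC)ncc3cnn2)=[CH2:1]1>>[Co:4](<-[C-]#[O+])(<-[C-]#[O+])([CH2:1][CH2:3]CSc1nncc2cnc(CCC)n21)<-[P:5](C)(c1ccccc1)C`

What happens here is a hydride shift from cobalt to the inner carbon of a bound alkene. We read the metal next: Co4 carries the hydride H4 and holds the alkene C3-C1 side-on, and C3 bears a thioether chain that ends in a fused heteroaromatic ring pair with a propyl group. The ligands of Co4 at the start include dimethylphenylphosphine and two carbon monoxide ligands. Both geometries and energies stem from a neural network potential named OrbMol v2; OrbMol v2 was fitted to ωB97M-V/def2-TZVPD, and a small network taught at this level on similar steps corrected geometries and energies alike. C3-H4 forms while Co4-H4 and Co4-C3 turn into an agostic contact.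

The forecaster saw the drawing, the kind of step, the method and a note on the starting form, and no number. The forecaster counted a saturated metal at the start and reasoned that insertion left an unsaturated alkyl with a vacant site, only partly repaid by the new carbon-hydrogen bond and a stronger metal-carbon bond. It judged that the loss of the alkene's side-on hold nearly cancelled those gains, and it expected a roughly thermoneutral step tilted slightly downhill, with an agostic contact or a loose approach of the thioether sulfur returning some stabilisation. It reasoned that the phosphine, a strong donor, loosened the bond from Co4 to H4, and that the two carbon monoxides withdrew density and made the alkene a good acceptor, both of which helped the transfer. It then charged the path for turning the alkene into line with Co4-H4 and for distorting the ligand set, and it added a little cost for placing hydrogen on the substituted carbon C3, whose sulfur-bearing chain sat near the metal. For the saddle it expected a four-centred, fairly early arrangement, with H4 still held firmly by the metal and the new bond from C3 to H4 long but well inside contact distance.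

Now we write the calculated answer beside that forecast. Barriers count from the starting form, as gas-phase electronic energy. We find a barrier of 10.2 kcal/mol. The path started from one initial conformer. The guess of 11.0 kcal/mol for the barrier ended up 0.8 kcal/mol too high. The step ends 1.8 kcal/mol above its start, and we read 8.4 kcal/mol for the reverse step. On the end minus the start the forecaster offered -2.0 kcal/mol, which is 3.8 kcal/mol too low. Zero-point energy is left out of the electronic energies, while a hydrogen moves in this step.

We follow the moving hydrogen along the board. At the top of the barrier C3-H4 is 1.63 Å, in the final form 1.17 Å; the guess for C3-H4 at the saddle point, 1.62 Å, turned out 0.01 Å too short. Co4-H4 is 1.46 Å in the starting form, 1.49 Å at the top of the barrier and 1.75 Å in the final form; on Co4-H4 in the transition structure the forecaster gave 1.53 Å, which is 0.04 Å too long. It is not drawn, but at the end H4 and C3 are still held by Co4, an agostic contact.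

Now we trace the carbon frame around it. In the starting form Co4-C3 is 2.07 Å, at the top of the barrier 2.10 Å, in the final form 2.22 Å. C3-C1 is 1.40 Å in the starting form, 1.42 Å at the top of the barrier and 1.50 Å in the final form. Co4-C1 is 2.04 Å at the top of the barrier and 1.96 Å in the final form, and at the top of the barrier the angle C1-Co4-H4 comes to 85°. We add the phosphine to the sketch. In the starting form Co4-P5 is 2.24 Å, at the top of the barrier 2.17 Å, in the final form 2.19 Å. On Co4, P5 starts opposite H4, and at the end it stands beside H4. The alkene starts turned across the bond from Co4 to H4 and has not fully lined up at the saddle point.

Margin notes finish our board: the complex was taken as a singlet at all three points. One arrangement of the ligands was computed, and no other reactive group of the molecule was examined. The calculation did not choose which carbon ends on cobalt; the drawing set it.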